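The two reactants are `C[C:4](O)=[O:5]` and `N/[C:2](=[N:6]/[H])[CH3:1]`, the labels being those of channel 1. In the acid, C4 bears a methyl group, a hydroxyl group and the doubly bonded oxygen O5. In the amidine, C2 bears the methyl carbon C1, an amino group and the imino nitrogen N6, which holds H6. Channel 2 uses other atoms of the same molecules, drawn as `C[C:4](=O)[OH:11]` and `[H]/N=[C:2](\C)[NH2:7]`: here the hydroxyl oxygen on C4 is O11 and the amino nitrogen on C2 is N7.

The fork can be read off the drawn structures. In channel 1, C4-C1 forms and O5-H6 forms, while C1-C2 breaks and N6-H6 breaks; the products are `[N:6]#[C:2]N` and `C[C:4]([CH3:1])(O)[OH:5]`, and the reacting atoms make up a ring of six atoms at the transition state. In channel 2, C4-N7 forms and O11-C2 forms, while C4-O11 breaks and C2-N7 breaks; the products are `CC(N)=O` and `[H]/N=C(\C)O`, and the ring at the transition state has four atoms.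

The forecaster reasoned that a methyl group has no lone pair with which to lean on the receiving carbon, and that it would be poorly stabilised between the two carbons. It reasoned that the bond from a saturated methyl carbon to carbon should be among the strongest and least polar bonds present, but it was mistaken about the strength: that bond is among the weakest in the two reactants. The forecaster judged that the products of channel 1 would offer no strong pull. For channel 2 the forecaster argued that both exchanged atoms carry lone pairs, and that both receiving carbons should be unsaturated and electrophilic. The forecaster expected that channel 2 would have the lower barrier, by a gap that it also guessed.

For the energies that follow, the level is B3LYP-D3/TZVP in the gas phase and the energies are given in electronic energy, unless something else is named; a barrier is counted from the separate reactants, each as the data set optimised it on its own. The energies are the RGD1 data set's own, at B3LYP-D3/TZVP; the set assigned each saddle point to its reaction with a trained classifier and reports no path followed from any of them at a DFT level; bond orders and charges are ours, at B3LYP-D3(BJ)/def2-SVP on the data set's geometries. On which of the two barriers stands below the other: the blind forecast that channel 2 would have the lower barrier holds: the barrier in electronic energy at B3LYP-D3/TZVP in the gas phase (above the separate reactants, each as the data set optimised it on its own) on channel 2, 53.8 kcal/mol, is lower than that on channel 1, 79.2 kcal/mol. The blind forecast of 30.0 kcal/mol for the gap by which channel 2 would lie below the other, both barriers taken in electronic energy at B3LYP-D3/TZVP in the gas phase (above the separate reactants, each as the data set optimised it on its own), came out 4.6 kcal/mol too large.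

The geometries come next. The saddle point of the methyl transfer has 2.23 Å for C4-C1 and 1.12 Å for O5-H6 and 2.22 Å for C1-C2 and 1.36 Å for N6-H6 at the transition state of channel 1. That of the heteroatom exchange has 1.55 Å for C4-N7 and 1.76 Å for O11-C2 and 2.10 Å for C4-O11 and 1.56 Å for C2-N7 at the transition state of channel 2. For the oxygen between its two carbons, O11-C2 at the transition state of channel 2, 1.76 Å, is shorter than C4-O11, 2.10 Å.

For how far the bonds have changed, by bond order is meant the Wiberg bond order in the IAO basis, at B3LYP-D3(BJ)/def2-SVP on the data set's geometries. Within the six-membered arrangement, C1-C2 is further along than C4-C1 at the transition state of channel 1, and at the transition state of channel 1, C4-C1 is less advanced than O5-H6. Within the four-membered one, at the transition state of channel 2, C4-O11 is further along than O11-C2, and at the transition state of channel 2, C2-N7 is less advanced than C4-N7. Set side by side, the mean share of their change in bond order that the four forming and breaking bonds have made at the transition state of channel 1, 57%, and that at the transition state of channel 2, 56%, are about the same. As to position, the transition state is central in both channels. How evenly the four bonds share the change is a separate question: the synchronicity at the transition state of channel 2, 0.80, is smaller than that at the transition state of channel 1, 0.91.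

The two product sides differ as well: the reaction energy in electronic energy at B3LYP-D3/TZVP in the gas phase (between the molecules of the two sides, each as the data set optimised it on its own) on channel 2, -6.7 kcal/mol, is lower than that on channel 1, 19.8 kcal/mol.

What the calculation shows for the fork itself is this: channel 2 has the lower barrier of the two channels told here. In size, the barrier in electronic energy at B3LYP-D3/TZVP in the gas phase (above the separate reactants, each as the data set optimised it on its own) of channel 2 lies 25.4 kcal/mol below that of channel 1.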